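`C[C@@H:7](c1ccc(F)cc1)[CH2:5][O:3][CH:4]=[O:2]>>C[C:7](c1ccc(F)cc1)=[CH2:5].[O:3]=[CH:4][OH:2]`

`COC[C@@H:7](C)[CH2:5][O:3][CH:4]=[O:2]>>COC[C:7](C)=[CH2:5].[O:3]=[CH:4][OH:2]`

As drawn, from left to right, either reaction is an ester pyrolysis (syn elimination of an acid from a carboxylic or carbonic ester).

What stays the same in both reactions is the reacting core: a formate ester in which the carbon C4 carries the double-bonded oxygen O2 and the single-bonded oxygen O3, and O3 is joined to the methylene carbon C5. C5 is bonded to C7, which bears the hydrogen H7 and a methyl group. In the 4-fluorophenyl member the fourth substituent on C7 is a benzene ring with fluorine para to C7; in the methoxymethyl member it is a methylene carbon that carries a methoxy group. In both reactions the H7-O2 bond forms, while the H7-C7 and C5-O3 bonds break. C7-C5 rises to a double bond, O3-C4 rises to a double bond, and C4-O2 drops to a single bond. The atoms C7, H7, O2, C4, O3 and C5 make up a ring of six atoms at the transition state. The one group that is changed sits directly on C7, an atom that loses its bond to H7. The products of each reaction are formic acid, which contains C4, O2, O3 and H7, and an alkene with a terminal methylene at C5 and with the methyl group and the changed group on C7.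

All barriers here come from one level, B3LYP-D3(BJ)/def2-SVP, in the gas phase; the geometries come from B3LYP-D3(BJ)/def2-SVP for both kinds of energy, the harmonic frequencies from the same level; a gap is called only where it is larger than 1.0 kcal/mol; the two barriers have the same kind of zero: the reactant at its lowest located minimum; for the free energies every molecule counts as an ideal gas at 1 atm and 298.15 K.

The 4-fluorophenyl member's barrier stands at 49.1 kcal/mol and the methoxymethyl member's at 50.4 kcal/mol in electronic energy; the gap is 1.3 kcal/mol, and the lower barrier is the 4-fluorophenyl member's.

In free energy one finds a barrier of 44.3 kcal/mol for the 4-fluorophenyl member and of 44.6 kcal/mol for the methoxymethyl member; the gap, 0.3 kcal/mol, is too close to call.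

With the change of the kind of energy the 4-fluorophenyl member's barrier moves by -4.8 kcal/mol and the methoxymethyl member's by -5.8 kcal/mol; the methoxymethyl member's barrier less the 4-fluorophenyl member's makes a gap of +1.3 kcal/mol before the change and of +0.3 kcal/mol after, a move of 1.0 kcal/mol.

Over 157 counted pairs, made of 169 reactions of this class, the median size of a barrier's move is 4.9 kcal/mol, that of a gap's move 0.4 kcal/mol; 1.1 kcal/mol or less is the move of eight gaps in ten; where the gap is called in electronic energy, in 105 pairs, the order holds in free energy in 98, turns in none and is too close to call in 7; the count takes in this pair too.

If a further pair of this class is in question, the gap in electronic energy carries over to free energy as it is, within 1.1 kcal/mol in eight cases of ten; the barriers themselves move at least twice as far: 4.9 kcal/mol in the median against 0.4 kcal/mol; these numbers are on the change of the kind of energy alone, not on how true the harmonic treatment is.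

With 1.0 kcal/mol, the move of this pair's gap lies within the allowance of 1.1 kcal/mol; and the order that is called in electronic energy cannot be called in free energy.

How often such an estimate holds was counted on some computed cases of the class; for further cases it may hold less often.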